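Reading the starting material as drawn, I see a thiophene ring with a group on each of the two carbons next to the ring sulfur. One group is a propanoyl group, an ethyl ketone joined through its carbonyl carbon. The other is a five-membered ring built from one nitrogen, one sulfur, one oxygen and two carbons. The reaction as drawn is `CCC(=O)c1ccc(-[c:9]2[n:6][s:7][c:8](=O)[o:3]2)s1>>CCC(=O)c1ccc([C:9]#[N+:6][S-:7])s1.O=[C:8]=[O:3]`. The step drawn here, read from left to right, is a loss of carbon dioxide from a 1,3,4-oxathiazol-2-one to a nitrile sulfide. The left side holds one molecule, and the thiophene is attached to the five-membered ring at C9. Besides that thiophene carbon, C9 carries N6 and O3. N6 carries S7 and has no further group. S7 is bonded to C8, and C8 carries O3 and a carbonyl oxygen outside the ring. None of the five ring atoms bears a hydrogen. The right side holds two separate molecules. One is the thiophene ketone with an open chain of C9, N6 and S7 at the position of the ring. C9-N6 is drawn there as a triple bond, N6 bears a formal plus charge and S7 a formal minus charge, and S7 is the end of the chain. The other molecule is carbon dioxide, made up of C8, O3 and the carbonyl oxygen. Two bonds break: C9-O3 and S7-C8. No link appears between atoms that were unconnected on the left side. C8-O3 rises to a double bond. Both levels are run on one set of geometries, from B3LYP-D3(BJ)/def2-SVP; all energies are electronic energies in the gas phase; by reaction energy is meant the difference between the separate, relaxed molecules of the two sides. From B3LYP-D3(BJ)/def2-SVP to B3LYP-D3(BJ)/def2-TZVP this step's reaction energy goes from 13.0 kcal/mol to 10.7 kcal/mol: a shift of -2.3 kcal/mol. Over 261 counted steps of this class, the shift has a median of -2.9 kcal/mol, eight of ten from -3.2 kcal/mol to -2.2 kcal/mol; this step is among those counted and lies inside that span. With a further step of this class in hand, the reaction energy at B3LYP-D3(BJ)/def2-TZVP is estimated as the one at B3LYP-D3(BJ)/def2-SVP less 2.9 kcal/mol, with a margin of 0.7 kcal/mol, that span's farthest reach from its median; that margin is on the change of level alone. Applied to this step, the rule turns 13.0 kcal/mol into 10.1 kcal/mol (less 2.9 kcal/mol), against 10.7 kcal/mol at B3LYP-D3(BJ)/def2-TZVP; the difference, 0.6 kcal/mol, is inside the margin. B3LYP-D3(BJ)/def2-TZVP puts this step's reaction energy too low: on the same geometries ωB97M-V/def2-TZVP gives +22.3 kcal/mol.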